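`Fc1c(F)c(F)c([C:9]#[N+:7][S-:2])c(F)c1F.C[C:8]#[C:3]CO`

Let us look at what is drawn on the board. In one molecule a pentafluorophenyl ring sits on C9, and C9 is triply bonded to N7. N7 carries the positive formal charge, and S2, at the end of the chain, carries the negative one. In the other molecule a methyl group sits on C8 and a hydroxymethyl group sits on C3, and these two carbons are joined by a triple bond. We write the step out: `Fc1c(F)c(F)c([C:9]#[N+:7][S-:2])c(F)c1F.C[C:8]#[C:3]CO>>C[c:8]1[c:9](-c2c(F)c(F)c(F)c(F)c2F)[n:7][s:2][c:3]1CO`. The step drawn here, read from left to right, is a 1,3-dipolar cycloaddition of a nitrile sulfide to an alkyne. Two bonds form, C9-C8 and S2-C3. The product holds a ring of five atoms, with nitrogen and sulfur side by side.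

We located the saddle point and the minima on both sides at B3LYP-D3(BJ)/def2-SVP in the gas phase. Every other level we take up is a single point on those structures. How high is the barrier at the level of the optimisation? How far does the number differ from one level to another, and what happens to the reaction energy? Unless something else is named, an energy here is an electronic energy at B3LYP-D3(BJ)/def2-SVP in the gas phase, and a barrier is counted from the separated molecules. For the step on the board, the calculation gives a barrier in electronic energy above the separated molecules at B3LYP-D3(BJ)/def2-SVP in the gas phase that comes to 6.3 kcal/mol. From reactants to product we arrive at a reaction energy of -79.9 kcal/mol in electronic energy between the separate, relaxed molecules of the two sides at B3LYP-D3(BJ)/def2-SVP in the gas phase.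

We begin by taking the dispersion term away and keeping the basis set. What is the barrier now? Our step shows a barrier in electronic energy above the separated molecules at B3LYP/def2-SVP//B3LYP-D3(BJ)/def2-SVP in the gas phase that comes to 15.9 kcal/mol. Beside it stands a reaction energy of -69.7 kcal/mol in electronic energy between the separate, relaxed molecules of the two sides at B3LYP/def2-SVP//B3LYP-D3(BJ)/def2-SVP in the gas phase. At B3LYP-D3(BJ)/def2-SVP, in electronic energy, the D3(BJ) dispersion term lowers the barrier, counted from the separated molecules, by 9.6 kcal/mol.

Now we restore the dispersion term and change only the basis set. Here the computed step has a barrier in electronic energy above the separated molecules at B3LYP-D3(BJ)/def2-TZVP//B3LYP-D3(BJ)/def2-SVP in the gas phase that comes to 10.1 kcal/mol. For reactants and product we write down a reaction energy of -76.6 kcal/mol in electronic energy between the separate, relaxed molecules of the two sides at B3LYP-D3(BJ)/def2-TZVP//B3LYP-D3(BJ)/def2-SVP in the gas phase. Going from B3LYP-D3(BJ)/def2-SVP to B3LYP-D3(BJ)/def2-TZVP//B3LYP-D3(BJ)/def2-SVP, in electronic energy in the gas phase, raises the barrier, counted from the separated molecules, by 3.8 kcal/mol.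

One level remains, with another functional on that basis set. Which barrier does it give? The calculation arrives at a barrier in electronic energy above the separated molecules at M06-2X/def2-TZVP//B3LYP-D3(BJ)/def2-SVP in the gas phase that comes to 12.8 kcal/mol. From end to end the step then has a reaction energy of -80.4 kcal/mol in electronic energy between the separate, relaxed molecules of the two sides at M06-2X/def2-TZVP//B3LYP-D3(BJ)/def2-SVP in the gas phase. Going from B3LYP-D3(BJ)/def2-SVP to M06-2X/def2-TZVP//B3LYP-D3(BJ)/def2-SVP, in electronic energy in the gas phase, raises the barrier, counted from the separated molecules, by 6.5 kcal/mol.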